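Bonds to break and make in `C[c:2]1[n:5][n:6](-c2cccc(F)c2)[c:3](=O)[o:1]1>>C[C:2]#[N+:5][N-:6]c1cccc(F)c1.O=[C:3]=[O:1]`: C2-O1 and N6-C3 break, and no bond forms between atoms that start apart. The step drawn here, read from left to right, is a loss of carbon dioxide from a 1,3,4-oxadiazol-2(3H)-one to a nitrile imine.

Reactant first, so I can rebuild it later: `C[c:2]1[n:5][n:6](-c2cccc(F)c2)[c:3](=O)[o:1]1` is a five-membered ring of O1, C2, N5, N6 and C3. Going round it, O1 is bonded to C2 and to C3, C2 to N5, N5 to N6, and N6 to C3. As drawn, the ring has no formal charges. C2 carries a methyl group and is doubly bonded to N5 in the usual drawing of this ring. N5 carries no substituent. N6 carries the fluorophenyl group, with the fluorine meta to the ring carbon attached to N6. C3 carries the exocyclic carbonyl oxygen, so C3 has two oxygens and N6 as neighbours. No bond inside the methyl group or the fluorophenyl ring is among those that change.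

Cutting C2-O1 and N6-C3 opens the ring at two places and leaves two molecules: one holds C2, N5 and N6 with their substituents, the other holds C3, O1 and the carbonyl oxygen. In `C[C:2]#[N+:5][N-:6]c1cccc(F)c1`, C2-N5 rises to a triple bond, N5 now bears a formal positive charge, and N6 bears a formal negative charge. In `O=[C:3]=[O:1]`, C3-O1 rises to a double bond, and C3 now bears two doubly bonded oxygens.

Gas phase, electronic energies, barriers from the reactant at its lowest located minimum; the geometries come from B3LYP-D3(BJ)/def2-SVP. From B3LYP/def2-SVP to B3LYP-D3(BJ)/def2-SVP this step's barrier goes from 53.7 kcal/mol to 53.9 kcal/mol: by +0.2 kcal/mol. Of its class 82 steps are computed alike: for them that move has a median of +0.1 kcal/mol, and eight of ten lie between -0.2 kcal/mol and +0.2 kcal/mol: this step lies at the upper edge of that span. The class's median move, +0.1 kcal/mol, is small: what counts on a next step of this class computed alike is the allowance: the barrier at B3LYP/def2-SVP with the median added came within 0.3 kcal/mol of the barrier at B3LYP-D3(BJ)/def2-SVP in eight of ten or more of these steps. This step's own sum, 53.8 kcal/mol, misses its barrier at B3LYP-D3(BJ)/def2-SVP by 0.1 kcal/mol: within the allowance; with nothing added the two barriers lie 0.2 kcal/mol apart; this step is itself among the 82 steps counted.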